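In the reactant `C[C:9](=[O:1])O[N:6]=[C:3](N)N` an acetyl group hangs on an oxygen atom that is bonded to N6. The carbonyl carbon C9 bears a methyl group, the carbonyl oxygen O1 and this bridging oxygen. N6 is doubly bonded to C3, and C3 carries two amino groups. The product `C[C@:9]12O[N:6]1[C:3](N)(N)[O:1]2` is bicyclic. A ring of three atoms is made up of C9, the bridging oxygen and N6; a ring of four atoms is made up of C9, N6, C3 and O1, and the two rings share the bond between C9 and N6. Reading the labelled reaction `C[C:9](O[N:6]=[C:3](N)N)=[O:1]>>C[C@:9]12O[N:6]1[C:3](N)(N)[O:1]2`, C9-N6 forms and C3-O1 forms. C9-O1 drops to a single bond, and C3-N6 drops to a single bond. The four reacting atoms form a ring of four atoms at the transition state.

What would one expect from these drawings alone? The forecaster reasoned that two small rings are created at once with nothing to pay for them, so the barrier should be high. It reasoned that the transition state should therefore already carry the geometry of the product. On the sequence, the forecaster thought of N6 with its lone pair as the nucleophile and of C9 as the natural electrophile, so that their bond should be made ahead of the other. The forecaster argued that O1 would take on alkoxide character only once nitrogen had attacked, and that C3 would be a poor electrophile until then. It expected a single transition state but a profile in two phases, nitrogen attack and then oxygen closure.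

Two conventions are needed to follow the path. For the bonds, by bond order is meant the Wiberg bond order in the IAO basis. For the energies, barriers are counted from the minimum at the reactant end of the path; unless something else is named they are given in electronic energy, in the gas phase, at B3LYP-D3(BJ)/def2-SVP.

The place to look near the reactant end is the pair of contacts that are to become bonds: at 26% of the stretch of the path in which the bonds change the electronic energy at B3LYP-D3(BJ)/def2-SVP in the gas phase is 36.4 kcal/mol above the minimum at the reactant end of the path, with C9-N6 at 1.80 Å (bond order 0.31), C3-O1 at 2.52 Å (0.02). The next thing to watch is the distance from O1 to C3, together with the energy. At the top of the profile the same two contacts are read again: at 73% of that stretch the energy is 53.8 kcal/mol, with C9-N6 at 1.46 Å (bond order 0.85), C3-O1 at 1.87 Å (0.42). As to where the summit lies, the transition state comes at 73% of the stretch of the path in which the bonds change.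

The questions raised from the structures can now be taken in turn. On the sequence of the two new bonds: the blind forecast that C9-N6 would change before C3-O1 along the path holds: along the path C9-N6 changes before C3-O1. On the position of the saddle point: the forecast that the transition state would be late holds: judged by how far the bond changes have come, the transition state is late. On the shape of the profile: the forecast that the path would run in two stages does not hold: along the path the bonds change in one stage.

There remains the height of the climb. For the path itself the calculation gives a barrier of 53.8 kcal/mol in electronic energy above the minimum at the reactant end of the path at B3LYP-D3(BJ)/def2-SVP in the gas phase. A single-point evaluation on the same geometries gives a barrier of 49.1 kcal/mol in electronic energy above the minimum at the reactant end of the path at ωB97M-V/def2-TZVP//B3LYP-D3(BJ)/def2-SVP in the gas phase. On the height: the blind forecast of 47.0 kcal/mol for the barrier in electronic energy above the minimum at the reactant end of the path at B3LYP-D3(BJ)/def2-SVP in the gas phase came out 6.8 kcal/mol too low.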